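`CCC[C:5]#[N+:4][S-:3].CS[CH:6]=[CH2:9]>>CCC[C:5]1=[N:4][S:3][CH2:9][C@@H:6]1SC`

`CCC[C:5]#[N+:4][S-:3].COC[CH:6]=[CH2:9]>>CCC[C:5]1=[N:4][S:3][CH2:9][C@@H:6]1COC`

Read from left to right, both reactions drawn here are of one class: each is a 1,3-dipolar cycloaddition of a nitrile sulfide to an alkene.

Both reactions start from the same nitrile sulfide, a three-atom chain of C5, N4 and S3 with a propyl group on C5; it is drawn with a triple bond C5-N4, a positive formal charge on N4 and a negative one on S3. Each partner is a monosubstituted alkene with the double bond C6-C9, in which C9 is an unsubstituted methylene end and C6 carries one hydrogen and one group. In both the methylthio member and the methoxymethyl member, two bonds form: C5-C6 and S3-C9. No bond breaks as drawn. C5-N4 drops to a double bond, C6-C9 drops to a single bond, and the formal charges on N4 and S3 are gone. The one group that is changed stands on C6, an atom that gains a bond. In the methylthio member it is a methylthio group, attached to C6 through its sulfur atom; in the methoxymethyl member it is a methoxymethyl group, attached to C6 through its methylene carbon, which in turn bears the oxygen atom. Each product is a five-membered ring of S3, N4, C5, C6 and C9, with the propyl group on C5 and the changed group on C6, now a stereocentre drawn with one configuration.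

The two barriers have the same kind of zero: the separated molecules; no lower barrier is named where the two lie within 1.0 kcal/mol; no structure is optimised anew in the solvent model: the geometries are the gas-phase ones; every barrier below is an electronic energy at B3LYP-D3(BJ)/def2-SVP.

The methylthio member's barrier stands at 5.6 kcal/mol and the methoxymethyl member's at 4.2 kcal/mol in the gas phase: the two lie 1.4 kcal/mol apart, and the methoxymethyl member has the lower barrier.

In a conductor-like polarizable continuum model of toluene the barrier is 7.7 kcal/mol for the methylthio member and 6.5 kcal/mol for the methoxymethyl member: the two lie 1.2 kcal/mol apart, and the methoxymethyl member has the lower barrier.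

The methylthio member's barrier moves by +2.1 kcal/mol from the gas phase to the conductor-like model of toluene, the methoxymethyl member's by +2.3 kcal/mol: the gap (the methoxymethyl member's barrier less the methylthio member's) goes from -1.4 kcal/mol to -1.2 kcal/mol and so moves by 0.2 kcal/mol.

Over 522 counted pairs, made of 364 reactions of this class, by size, the median move is 1.5 kcal/mol for a barrier and 0.3 kcal/mol for a gap, and eight gaps of ten move by 0.6 kcal/mol or less; 284 of the pairs have a gap that is called in the gas phase: in the conductor-like model of toluene the order is kept in 258 of these, turned round in none and too close to call in 26; this pair is one of those counted.

As for a further pair of this class, what the gap is in the gas phase serves as the estimate in the conductor-like model of toluene, and eight of ten stay within 0.6 kcal/mol of that; a single barrier is another matter: its median move, 1.5 kcal/mol, is at least twice the gap's, 0.3 kcal/mol; how true the continuum model is lies outside these numbers.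

The gap of this pair moves by 0.2 kcal/mol, which lies within the 0.6 kcal/mol that covers eight cases of ten; the order of the two holds, with the methoxymethyl member the lower in the gas phase as in the conductor-like model of toluene.

How often such an estimate holds was counted on some computed cases of the class; for further cases it may hold less often.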